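`COCc1c[c:9]([O:6][CH2:1][CH:5]=[CH2:3])[cH:10][cH:11][cH:4]1`

You have one bond to make, C10-C3, and one to break, O6-C1, and here is the reaction that asks for them: `COCc1c[c:9]([O:6][CH2:1][CH:5]=[CH2:3])[cH:10][cH:11][cH:4]1>>COCC1=C[C:9](=[O:6])[C@H:10]([CH2:3][CH:5]=[CH2:1])[CH:11]=[CH:4]1`. What stands on the left? A benzene ring with two groups on it: an allyloxy group on C9, and a methoxymethyl group on the ring carbon para to C10. Neither that group nor the carbon bearing it has a label, and no bond there changes.

Now trace the atoms from C10: C9, O6, C1, C5, C3. That is a chain of six atoms, with the bond to be broken at its centre and the two atoms of the new bond at its ends. Which carbon of the allyl unit reaches the ring? C3, the terminal alkene carbon, while C1 parts from oxygen. So the allyl unit arrives turned round: in the product C3 is the methylene on C10, and C1 is the methylene end of a new terminal alkene.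

What do the other bonds do? Walk along the chain. O6 now has C9 as its one partner, and C9-O6 rises to a double bond, a ketone. C1-C5 rises to a double bond, and C5-C3 drops to a single bond. C10-C9 drops to a single bond. C10 keeps its hydrogen and takes on C3, so it is a saturated ring carbon, a stereocentre in the product as drawn. Around the ring, C10-C11 drops to a single bond and C11-C4 rises to a double bond, and a second ring double bond stands between the carbon with the methoxymethyl group and its unlabelled neighbour. The six-membered carbon ring stays closed, and the product is a cyclohexadienone.

And the saddle point between the two ends? The calculation has six of the eight labelled atoms, C10, C9, O6, C1, C5 and C3, in a ring there, in a boat shape, and C10-C11 and C11-C4 lie outside that ring.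

No structure was relaxed in a solvent: each number there rests on single points at the gas-phase geometries and is set against the gas phase; energies are electronic, at B3LYP-D3(BJ)/def2-SVP, the barrier counted from the minimum at the reactant end of the path; 0.5 kcal/mol or less counts as about the same. For this rearrangement the calculation gives a barrier of 37.3 kcal/mol in the gas phase. In acetonitrile the conductor-like model lowers the barrier by 2.0 kcal/mol and SMD lowers it by 1.4 kcal/mol. In toluene the conductor-like model lowers the barrier by 1.1 kcal/mol and SMD lowers it by 0.7 kcal/mol. Of the two solvents in the conductor-like model, acetonitrile gives the lower barrier, by 0.9 kcal/mol. The charges are IAO charges. The labelled atoms are, as drawn, the allyl carbons C1, C5 and C3, the oxygen O6 and the ring carbons C9, C10, C11 and C4, and at them C10-C3 forms, O6-C1 breaks, C9-O6, C1-C5 and C11-C4 rise to double bonds, and C10-C9, C5-C3 and C10-C11 drop to single bonds. At the transition state the labelled atoms bear 0.22 e more charge, signs aside, than at the reactant end of the path. In every 100 steps computed alike whose labelled atoms bear over 0.10 e more charge, signs aside, at the transition state, acetonitrile in the conductor-like model lowers the barrier in 64, raises it in 16 and leaves it about the same in 20: this step belongs to the 64 with the lower barrier; in SMD acetonitrile lowers this step's barrier.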